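Look at what sits on the reacting atoms in `CO/[CH:5]=[CH:1]/C#N.FC(F)(F)[C:2](=[O:4])[O:8][OH:9]>>CO[C@H:5]1[C@H:1](C#N)[O:9]1.FC(F)(F)[C:2]([OH:4])=[O:8]`: a methoxy group on C5, a cyano group on C1, and a trifluoromethyl group on C2 of the second molecule. The step drawn here, read from left to right, is an epoxidation of an alkene by a peracid (the Prilezhaev reaction).

Take the alkene on its own, `CO/[CH:5]=[CH:1]/C#N`. Its C5-C1 double bond has one hydrogen on each carbon, and the methoxy and cyano groups stand trans across it as drawn. And the peracid, `FC(F)(F)[C:2](=[O:4])[O:8][OH:9]`? C2 bears the trifluoromethyl group, a double bond to O4 and a single bond to O8. O8 is joined to O9, and O9 carries H9.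

Which atom passes to the alkene? It is O9, the peroxide oxygen that carries the hydrogen. C5-O9 forms and C1-O9 forms, while C5-C1 drops to a single bond. On the peracid side, O9-O8 breaks and O9-H9 breaks. Where does H9 go? It does not stay on O9: H9-O4 forms. C2-O4 drops to a single bond, and O8-C2 rises to a double bond.

What do you have on the right of the arrow? One product, `CO[C@@H:5]1[O:9][C@H:1]1C#N`, has a new three-membered ring of C5, C1 and O9; C5 now bears O9, the methoxy group and its hydrogen, and C1 bears O9, the cyano group and its hydrogen. The other, trifluoroacetic acid, `[O:8]=[C:2]([OH:4])C(F)(F)F`, has the former H9 on O4 and O8 as its carbonyl oxygen.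

Electronic energies in the gas phase, barriers from the separated molecules; both levels on geometries from B3LYP-D3(BJ)/def2-SVP. From B3LYP-D3(BJ)/def2-SVP to B3LYP-D3(BJ)/def2-TZVP this step's barrier goes from 9.9 kcal/mol to 11.4 kcal/mol: by +1.5 kcal/mol. Among the 149 steps of its class computed alike the median move is +1.9 kcal/mol; between +0.8 kcal/mol and +3.1 kcal/mol lie eight of ten: this step lies inside that span. The barrier at B3LYP-D3(BJ)/def2-SVP with the class's median added came within 1.2 kcal/mol of the barrier at B3LYP-D3(BJ)/def2-TZVP in eight of ten or more of these steps: allow for as much on a next step of the class. This step's own sum, 11.8 kcal/mol, misses its barrier at B3LYP-D3(BJ)/def2-TZVP by 0.4 kcal/mol: within the allowance.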